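The starting molecule is `[O:2]=[CH:1]CC[CH:5]1C[CH2:4]1`, an aldehyde whose carbonyl carbon C1 is joined through two methylene groups to C5, a carbon of a three-membered ring. C5 carries one hydrogen, H5, and the chain. Its ring neighbour C4 is a methylene carbon, and H4 is one of its hydrogens. The oxygen O2 sits on C1. With labels the step is written `C(C[CH:5]1C[CH2:4]1)[CH:1]=[O:2]>>C(C[C:5]1=[CH:4]C1)[CH2:1][OH:2]`.

Which bonds must change? C5-H5 breaks and C1-H5 forms, so H5 passes from the ring to the carbonyl carbon. C4-H4 breaks and O2-H4 forms, so H4 passes from the ring to the oxygen. C5-C4 rises to a double bond, and O2-C1 drops to a single bond. The product is `[OH:2][CH2:1]CC[C:5]1=[CH:4]C1`, an alcohol with a double bond inside the small ring. The atoms C1, O2, H4, C4, C5 and H5 make up a ring of six at the transition state.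

What would one expect from the structures alone? The forecaster reasoned that the product's ring would be much worse off than the reactant's, and that the two bonds to hydrogen given up by the ring should be hard to break. It reasoned that moving two hydrogens at once should be costly in itself, and that the tether would add to the cost. From the expected unfavourable balance of the step, the forecaster concluded that the transition state would come late. On the sequence, the forecaster thought that H5 sat on the weaker of the two donor bonds and would travel like a hydride to C1. It expected negative charge to build on O2 and H4 to go over as a proton afterwards, so that the path would run in two stages with C5-H5 changing before C4-H4.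

Two conventions are needed to follow the path. On the energies, barriers are counted from the minimum at the reactant end of the path; unless something else is named they are given in electronic energy, in the gas phase, at B3LYP-D3(BJ)/def2-SVP. On the bonds, the charges are IAO charges and the bond orders are of Wiberg's kind, in the IAO basis.

Where do the two hydrogens stand on the way up? The four bonds to H5 and H4 are the things to look at: 24% into the stretch of the path in which the bonds change, the electronic energy at B3LYP-D3(BJ)/def2-SVP in the gas phase stands at 50.8 kcal/mol above the minimum at the reactant end of the path; C1-H5 is 1.60 Å long (bond order 0.14), O2-H4 is 1.62 Å long (0.09), C5-H5 is 1.13 Å long (0.78), C4-H4 is 1.11 Å long (0.84).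

Where is the top of the path? The calculation gives that the transition state lies at 51% of the stretch of the path in which the bonds change. On its position, the blind forecast that the transition state would be late does not hold: judged by how far the bond changes have come, the transition state is central.

How do the two transfers compare at that top? According to the calculation, at the transition state, C4-H4 and C5-H5 are about equally far along, and O2-H4 and C1-H5 are about equally far along at the transition state. On the sequence, the blind forecast that C5-H5 would change before C4-H4 along the path has the numbers leaning in its favour: they put C5-H5 slightly ahead before and after the top, though not by enough on every measure for a firm call. On the shape of the path, the forecast that the path would run in two stages does not hold: the path runs in one stage.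

What do the same four bonds look like beyond the top? The calculation gives that 74% into the stretch of the path in which the bonds change, the electronic energy at B3LYP-D3(BJ)/def2-SVP in the gas phase stands at 69.4 kcal/mol above the minimum at the reactant end of the path; C1-H5 is 1.13 Å long (bond order 0.83), O2-H4 is 1.00 Å long (0.74), C5-H5 is 1.73 Å long (0.10), C4-H4 is 1.68 Å long (0.13).

How high is the climb? The calculation gives a barrier of 80.9 kcal/mol in electronic energy above the minimum at the reactant end of the path at B3LYP-D3(BJ)/def2-SVP in the gas phase. On the same geometries it gives a barrier of 85.2 kcal/mol in electronic energy above the minimum at the reactant end of the path at ωB97M-V/def2-TZVP//B3LYP-D3(BJ)/def2-SVP in the gas phase. As for the height, the blind forecast of 75.0 kcal/mol for the barrier in electronic energy above the minimum at the reactant end of the path at B3LYP-D3(BJ)/def2-SVP in the gas phase came out 5.9 kcal/mol too low.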